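Which bonds go, and which molecules come out, when this bicyclic compound splits? Begin with the groups on the reacting atoms, as the drawing has them: `C[C:3]1=[CH:5][C@@H:6]2[C:10](=O)[O:11][C@H:9]1[CH:1]=[C:2]2c1cccs1>>C[c:3]1[cH:5][cH:6][c:2](-c2cccs2)[cH:1][cH:9]1.O=[C:10]=[O:11]`. The step drawn here, read from left to right, is a retro-Diels-Alder loss of carbon dioxide from the bicyclic adduct of a 2-pyrone and an alkyne. The left side is one molecule, `C[C:3]1=[CH:5][C@@H:6]2[C:10](=O)[O:11][C@H:9]1[CH:1]=[C:2]2c1cccs1`, with two bridgehead carbons, C6 and C9, each carrying one hydrogen. Between them runs a bridge of two atoms, an ester group: its carbonyl carbon C10 is bonded to C6, and its ring oxygen O11 is bonded to C9. Next to C6 stands C2, which bears a thiophene ring through the ring carbon beside sulfur, and next to C9 stands C3, which bears a methyl group. C5 and C1, the other neighbours of the bridgeheads, carry one hydrogen each. The right side is two molecules: `C[c:3]1[cH:5][cH:6][c:2](-c2cccs2)[cH:1][cH:9]1`, a benzene ring with the methyl group on C3 and the thiophene ring on C2, para to each other, and `O=[C:10]=[O:11]`, carbon dioxide, built from C10, its carbonyl oxygen and O11. Two bonds break, C6-C10 and C9-O11, and no two atoms that were apart on the left are bonded on the right. O11-C10 rises to a double bond. C6-C5, C6-C2, C3-C9 and C9-C1, drawn single on the left, gain double-bond character in the new benzene ring, whose six atoms are C1, C2, C3, C5, C6 and C9. C5-C3 and C2-C1, drawn double on the left, become bonds of that same ring.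

Each reaction energy is the difference between the separate, relaxed molecules of the two sides: what the product side has, less what the reactant side has; in this class one molecule becomes two; energies, geometries and harmonic frequencies alike come from B3LYP-D3(BJ)/def2-SVP, gas phase. In electronic energy the reaction energy is -44.1 kcal/mol, with zero-point energy -46.6 kcal/mol: this step's correction comes to -2.5 kcal/mol. Every vibration keeps some energy even at absolute zero, its zero-point energy; where one molecule splits, some of its vibrations turn into translation and rotation of the two parts, which takes from the product side's zero-point energy. For the 8,144 computed steps of whatever class in which one molecule becomes two, the largest with 24 non-hydrogen atoms, the corrections centre on a median of -3.8 kcal/mol, with four in five between -5.0 kcal/mol and -2.4 kcal/mol; a step of an unknown class can go by this: take 3.8 kcal/mol off its electronic reaction energy, give or take 1.4 kcal/mol. -2.1 kcal/mol is the median correction of 367 counted steps of this one class; four in five of them lie from -2.4 kcal/mol to -1.6 kcal/mol; this step's own correction lies under that range. The finer rule puts the reaction energy with zero-point energy of a further step of the class at its electronic reaction energy less 2.1 kcal/mol, margin 0.5 kcal/mol, that range's farthest reach from its median; the margins told here describe the correction's spread, not the reaction energy's accuracy. The coarser rule, worked on this step, gives -47.9 kcal/mol where the calculation has -46.6 kcal/mol: 1.3 kcal/mol apart, inside the coarser rule's margin of 1.4 kcal/mol. The class's rule yields -44.1 kcal/mol less 2.1 kcal/mol, that is -46.2 kcal/mol, and leaves 0.4 kcal/mol to the computed -46.6 kcal/mol: inside the class's margin of 0.5 kcal/mol; the nearer estimate is the class's; since the class's margin is the longer side of the class's range, a step beyond the end nearer the median can still lie inside that margin.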